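Which bonds have to be made and broken between the labelled atoms of `C[C:7]#[N+:2][CH2-:9].CS[C:6](C)=[CH2:4]>>CS[C@:6]1(C)[C:7](C)=[N:2][CH2:9][CH2:4]1`?

The step drawn here, read from left to right, is a 1,3-dipolar cycloaddition of a nitrile ylide to an alkene.

Two bonds form, C7-C6 and C9-C4. C6-C4 drops to a single bond, and the carbon-nitrogen triple bond of the nitrile ylide ends as a double bond. Nothing breaks outright.

What do the reacting atoms carry? The nitrile ylide `[CH2-:9][N+:2]#[C:7]C` has a methyl group on C7, the positive charge on N2 and the negative charge on C9, a methylene end. In the alkene `[CH2:4]=[C:6](C)SC`, C6 bears a methyl group and a methylthio group, and C4 is a bare methylene end.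

What is new in the product `CS[C@@:6]1(C)[CH2:4][CH2:9][N:2]=[C:7]1C`? It is uncharged and holds a five-membered ring of C6, C7, N2, C9 and C4. C6 is now a stereocentre, bonded to C7 and C4 beside its two groups, and C7 bears the double bond to N2 beside its methyl group.

The geometries come from B3LYP-D3(BJ)/def2-SVP; the barriers, electronic energies in the gas phase, count from the separated molecules. This step's barrier reads 6.2 kcal/mol at M06-2X/def2-TZVP and 5.7 kcal/mol at ωB97M-V/def2-TZVP, a move by -0.5 kcal/mol. The class's own record, 105 steps computed alike: a median move of -0.2 kcal/mol, eight of ten from -0.5 kcal/mol to +0.1 kcal/mol: this step lies at the lower edge of that span. In the median the class hardly moves, by -0.2 kcal/mol: what matters is the allowance; the barrier at ωB97M-V/def2-TZVP of a next step computed alike is estimated by its barrier at M06-2X/def2-TZVP with the class's median added, give or take 0.3 kcal/mol: it held in eight of ten or more of these steps. Taken as it is, this step's barrier at M06-2X/def2-TZVP misses the one at ωB97M-V/def2-TZVP by 0.5 kcal/mol; the sum with the median, 6.0 kcal/mol, is 0.3 kcal/mol off, within the allowance. The 105 steps counted do not include this step.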